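In the chloro member, `Cl[c:1]1o[cH:5][cH:6][cH:8]1.c1cc(C[CH:9]=[O:4])co1>>Cl[C@@:1]12O[C@@H:5]([CH:6]=[CH:8]1)[O:4][C@H:9]2Cc1ccoc1`, a chlorine atom sits on C1 of the furan ring. In the ethyl member, `CC[c:1]1o[cH:5][cH:6][cH:8]1.c1cc(C[CH:9]=[O:4])co1>>CC[C@@:1]12O[C@@H:5]([CH:6]=[CH:8]1)[O:4][C@H:9]2Cc1ccoc1`, an ethyl group sits on that same carbon. The partner is the same in both: the aldehyde `[O:4]=[CH:9]Cc1ccoc1`, which carries a second furan ring on the methylene joined to its carbonyl carbon C9. C1 and C5 are the two ring carbons joined to the furan oxygen, and each gains a bond: C1-C9 forms to the carbonyl carbon, and C5-O4 forms to the carbonyl oxygen. The varied group therefore stands directly on an atom that gains a bond. Both members pass through an endo transition state whose reacting atoms form a ring of six atoms.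

From these structures one would expect the occupied pi system of the furan to donate into the empty pi orbital of the carbonyl group. The forecaster expected the ethyl group to raise that occupied orbital and make the ring a better donor. The forecaster reasoned that chlorine would pull electron density out of the ring and leave it a poorer donor. The forecaster thought that chlorine on C1 would destabilize the partial positive character developing in the ring. The forecaster concluded that the ethyl member would have the lower barrier, and it guessed a definite size for the gap.

Energies are given in electronic energy at ωB97M-V/def2-TZVP//B3LYP-D3(BJ)/def2-SVP in the gas phase and a barrier is counted from the separated molecules, unless something else is named. The blind forecast that the ethyl member would have the lower barrier does not hold: the barrier in electronic energy above the separated molecules at ωB97M-V/def2-TZVP//B3LYP-D3(BJ)/def2-SVP in the gas phase for the ethyl member, 24.2 kcal/mol, is higher than that for the chloro member, 22.4 kcal/mol. On the size of the separation, the blind forecast of 2.0 kcal/mol for the gap by which the ethyl member would lie below the other, both barriers taken in electronic energy above the separated molecules at ωB97M-V/def2-TZVP//B3LYP-D3(BJ)/def2-SVP in the gas phase, came out 3.8 kcal/mol too large. Set side by side in the calculation, the barrier in electronic energy above the separated molecules at ωB97M-V/def2-TZVP//B3LYP-D3(BJ)/def2-SVP in the gas phase of the chloro member lies 1.8 kcal/mol below that of the ethyl member.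

The transition states come next. Charges are IAO charges and bond orders are Wiberg bond orders in the IAO basis, at B3LYP-D3(BJ)/def2-SVP. The varied group stands on C1. The question then turns to C1-C9, the bond that forms at that carbon, and to C5-O4 across the ring. C1-C9 is further along than C5-O4 at the transition state of the chloro member, and at the transition state of the ethyl member, C1-C9 is further along than C5-O4. Along the path, the transition state is central in both members. At C1 itself, the charge on C1 at the transition state of the chloro member, 0.14 e, is more negative than that at the transition state of the ethyl member, 0.17 e. Elsewhere among the reacting atoms, the two members are about the same in the share of its change in bond order that C1-C9 has made, the share of its change in bond order that C5-O4 has made, the charge on C5, the charge on C9 and the charge on O4, all at the transition state.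

Each path ends in a bridged product, `Cl[C@@:1]12[CH:8]=[CH:6][C@@H:5]([O:4][C@H:9]1Cc1ccoc1)O2` for the chloro member and `CC[C@@:1]12[CH:8]=[CH:6][C@@H:5]([O:4][C@H:9]1Cc1ccoc1)O2` for the ethyl member. In both products, C8-C6 rises to a double bond and C9-O4 drops to a single bond. For these end points, the reaction energy in electronic energy between the separate, relaxed molecules of the two sides at ωB97M-V/def2-TZVP//B3LYP-D3(BJ)/def2-SVP in the gas phase for the ethyl member, -0.4 kcal/mol, and that for the chloro member, -1.4 kcal/mol, are about the same. Finally, the barrier in electronic energy above the separated molecules at B3LYP-D3(BJ)/def2-SVP in the gas phase for the chloro member, 20.1 kcal/mol, is lower than that for the ethyl member, 22.5 kcal/mol.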